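What becomes of this bicyclic compound, and how high is its barrier?

Start from the groups in the drawing: `C[C@:9]12C[C@H](C(F)(F)F)[C@H:1]([CH:5]=[N:4]1)[N:7]=[N:2]2>>C[C:9]1=[N:4][CH:5]=[CH:1][C@@H](C(F)(F)F)C1.[N:7]#[N:2]`. As drawn, from left to right, this step is a retro-Diels-Alder loss of dinitrogen from the bicyclic adduct of an azine and an alkene. C9 bears a methyl group and C1 a hydrogen. In the saturated bridge, the neighbour of C1 carries the trifluoromethyl group and the neighbour of C9 is a methylene. Three bridges of two atoms each join C9 and C1: that saturated one, the pair N2 and N7 with a double bond between them, and the pair N4 and C5 with a double bond between them. N2 and N4 sit on C9, while N7 and C5 sit on C1. Two bonds break, C9-N2 and N7-C1. N2-N7 rises to a triple bond, and that pair leaves as dinitrogen, `N#N`. What remains is `C[C:9]1=[N:4][CH:5]=[CH:1][C@@H](C(F)(F)F)C1`, a six-membered ring of C9, N4, C5, C1 and the two saturated carbons. Each bridgehead is now a carbon of a double bond: C9-N4 rises to a double bond and C1-C5 rises to a double bond, while C5-N4 drops to a single bond.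

Both barriers are electronic energies in the gas phase, counted from the reactant at its lowest located minimum, on geometries from B3LYP-D3(BJ)/def2-SVP. This step's barrier is 6.3 kcal/mol at B3LYP/def2-SVP and 6.7 kcal/mol at B3LYP-D3(BJ)/def2-SVP: it moves by +0.4 kcal/mol. The 376 steps of its class computed alike show +0.3 kcal/mol in the median for that change, eight of ten between +0.1 kcal/mol and +0.6 kcal/mol: this step lies inside that span. A small median move, +0.3 kcal/mol: the allowance is what to mind; for a next step computed alike expect the barrier at B3LYP-D3(BJ)/def2-SVP within 0.3 kcal/mol of its barrier at B3LYP/def2-SVP plus the class's median: in the class itself that held for eight of ten or more of the steps. This step's own barriers, 6.3 kcal/mol at B3LYP/def2-SVP and 6.7 kcal/mol at B3LYP-D3(BJ)/def2-SVP, differ by 0.4 kcal/mol; the sum with the median, 6.6 kcal/mol, is 0.1 kcal/mol off, within the allowance. The 376 steps counted include this step.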